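`CC(=O)[N-:6][N+:7](C)=[CH2:9].N#C[CH:8]=[CH2:2]`

Both reactions start from the same drawn dipole, `[CH2:9]=[N+:7](C)[N-:6]C(C)=O`, in which N6 bears an acetyl group, N7 bears a methyl group and the methylene end C9 is double-bonded to N7. Its partner is an alkene with one group on C8: a cyano group in `[CH2:2]=[CH:8]C#N`, a methyl group in `[CH2:2]=[CH:8]C`. That group is the one change, and it sits directly on a reacting atom. In each member C9-C8 forms at the substituted carbon and N6-C2 forms at the terminal carbon, while C9-N7 and C8-C2 drop to single bonds. The drawn products are five-membered rings, `CC(=O)N1C[C@H](C#N)CN1C` for the cyano member and `CC(=O)N1C[C@H](C)CN1C` for the methyl member.

From these structures the forecaster reasoned that a cyano group would lower the empty orbital of the alkene and concentrate its coefficient on C2. Attack of the nucleophilic nitrogen N6 on C2 should then be strongly favoured. The forecaster expected the dipole and the cyano alkene to be a well-matched pair. A methyl group was thought to raise the empty orbital and to mismatch the polarity of the dipole. The forecaster concluded that the cyano member would have the lower barrier and that the gap would be distinct.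

Now the barriers. What follows is electronic energy at ωB97M-V/def2-TZVP on geometries from B3LYP-D3(BJ)/def2-SVP in the gas phase wherever nothing else is named, with each barrier counted from the separated molecules. On the direction of the change, the blind forecast that the cyano member would have the lower barrier holds: the barrier in electronic energy above the separated molecules at ωB97M-V/def2-TZVP//B3LYP-D3(BJ)/def2-SVP in the gas phase for the cyano member, 5.9 kcal/mol, is lower than that for the methyl member, 14.0 kcal/mol. The blind forecast of 5.5 kcal/mol for the gap by which the cyano member would lie below the other, both barriers taken in electronic energy above the separated molecules at ωB97M-V/def2-TZVP//B3LYP-D3(BJ)/def2-SVP in the gas phase, came out 2.6 kcal/mol too small. From member to member, the barrier in electronic energy above the separated molecules at ωB97M-V/def2-TZVP//B3LYP-D3(BJ)/def2-SVP in the gas phase of the cyano member lies 8.1 kcal/mol below that of the methyl member.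

Each transition state is endo. Bond orders are Wiberg bond orders in the IAO basis, at B3LYP-D3(BJ)/def2-SVP. The group was changed on C8, and the bond to ask about next is C9-C8, the new bond at that atom. The share of its change in bond order that C9-C8 has made at the transition state of the cyano member, 26%, is smaller than that at the transition state of the methyl member, 35%. The other new bond, N6-C2, closes the ring at C2. The share of its change in bond order that N6-C2 has made at the transition state of the cyano member, 36%, is larger than that at the transition state of the methyl member, 28%. How far the pair has come on average is the next question. The mean share of their change in bond order that the two forming bonds have made at the transition state of the methyl member, 32%, and that at the transition state of the cyano member, 31%, are about the same. The transition state is early in both members. How evenly the two bonds change is a separate matter. The synchronicity at the transition state of the methyl member, 0.90, is larger than that at the transition state of the cyano member, 0.83.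

The step ends at the drawn rings. The reaction energy in electronic energy between the separate, relaxed molecules of the two sides at ωB97M-V/def2-TZVP//B3LYP-D3(BJ)/def2-SVP in the gas phase for the methyl member, -49.0 kcal/mol, and that for the cyano member, -48.4 kcal/mol, are about the same. One more pair of barriers remains, from the method that gave the geometries. The barrier in electronic energy above the separated molecules at B3LYP-D3(BJ)/def2-SVP in the gas phase for the cyano member, 0.8 kcal/mol, is lower than that for the methyl member, 8.2 kcal/mol.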